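`C=[CH:3][CH2:5][NH:4]CO`

Straight off the drawing: C5 is a methylene carbon with a vinyl group on one side, attached through C3, and on the other side the nitrogen N4, which carries a hydrogen and a hydroxymethyl group: `C=[CH:3][CH2:5][NH:4]CO>>[H]/[C-:5]=[NH+:4]/CO.C=[CH2:3]`. The steps classed with this one are steps that start from one molecule, taken from two public data sets and computed anew; they share one pattern of bonds with it: a carbon-hydrogen bond forms, a carbon-carbon bond breaks, a carbon-hydrogen bond breaks and a carbon-nitrogen single bond becomes a double bond. Of a structure only the changing bonds, and which of them have an atom in common, decide on membership; 10 non-hydrogen atoms is the largest member's size. Now this step itself. The reactant is one open-chain secondary amine. Its skeleton runs from the methylene end of the double bond through C3 and C5 to N4, then on through the hydroxymethyl carbon to the oxygen. C3 is the inner carbon of that terminal double bond and bears one hydrogen. C5 bears two hydrogens, and H5 is one of them. C5-H5 breaks and C3-H5 forms, so H5 changes carbon. C5-C3 breaks too, and that splits the molecule into two products. C5-N4 rises to a double bond. At the saddle point C3, C5 and H5 form a three-membered ring, with N4 outside it. One product is ethene, `C=[CH2:3]`, where C3 now bears the former H5. The other is `[H]/[C-:5]=[NH+:4]/CO`: C5 has one hydrogen and a formal negative charge, and N4, doubly bonded to it, has a formal positive charge. In this class one molecule passes through the saddle point; its barriers here are measured from the minimum at the reactant end of the path, at B3LYP-D3(BJ)/def2-SVP, gas phase, on that level's own geometries and harmonic frequencies. No vibration is ever at rest; what all of them keep at absolute zero is the zero-point energy, and its change enters the barrier. The electronic barrier of this step, 76.7 kcal/mol, becomes 71.8 kcal/mol with zero-point energy: the correction amounts to -4.9 kcal/mol. -5.0 kcal/mol is the median correction over 89 of the class's steps, and -5.6 kcal/mol to -4.2 kcal/mol holds four in five of them; the step told here lies inside that range. Taking 5.0 kcal/mol off the electronic barrier of each of these steps gave the one with zero-point energy to within 0.8 kcal/mol in at least four cases in five: the margin to keep. Tried on this step: 76.7 kcal/mol with 5.0 kcal/mol taken off comes to 71.7 kcal/mol; the calculation gives 71.8 kcal/mol: 0.1 kcal/mol off, inside the margin.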